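Which groups sit on the reacting atoms of `COC(=O)[C:2]1=[C:5](N(C)C(C)=O)[C@@H:8]2O[C@H:9]1[CH:1]=[CH:3]2>>COC(=O)[C:2]#[C:5]N(C)C(C)=O.o1[cH:8][cH:3][cH:1][cH:9]1`? C2 bears the ester group, and C5 bears a nitrogen that carries a methyl group and an acetyl group. C2 and C5 share the ring double bond. C5 is tied to C8 and C2 to C9, and C8 and C9 are bridged by an oxygen and linked through C3 and C1. C8-C5 and C9-C2 must break, and the two sides come apart as an alkyne and furan. As drawn, from left to right, this step is a retro-Diels-Alder loss of an alkyne from a 7-oxanorbornadiene to a furan.

What could be foreseen from this? The forecaster reasoned that the ester group and the acylated nitrogen would form a push-pull pair and that this pair would lower the barrier. The forecaster expected the trade of two carbon-carbon single bonds for two added pi bonds to be costly, so the bare electronic reaction energy should be uphill.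

Before any number, what does a number mean here? The level is ωB97M-V/def2-TZVP//B3LYP-D3(BJ)/def2-SVP in the gas phase and the energies are given in electronic energy, unless something else is named; a barrier is counted from the reactant at its lowest located minimum. The calculation gives a barrier of 44.1 kcal/mol in electronic energy above the reactant at its lowest located minimum at ωB97M-V/def2-TZVP//B3LYP-D3(BJ)/def2-SVP in the gas phase. The blind forecast of 31.0 kcal/mol for the barrier in electronic energy above the reactant at its lowest located minimum at ωB97M-V/def2-TZVP//B3LYP-D3(BJ)/def2-SVP in the gas phase lies 13.1 kcal/mol under the calculated value.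

Is that the only figure for this saddle point? Adding the vibrational ground state brings a barrier of 41.4 kcal/mol in electronic energy with zero-point energy above the reactant at its lowest located minimum at ωB97M-V/def2-TZVP//B3LYP-D3(BJ)/def2-SVP in the gas phase. Thermal terms bring a barrier of 42.1 kcal/mol in enthalpy above the reactant at its lowest located minimum at ωB97M-V/def2-TZVP//B3LYP-D3(BJ)/def2-SVP in the gas phase. With entropy the climb comes out as a barrier of 40.1 kcal/mol in free energy (harmonic, 1 atm) above the reactant at its lowest located minimum at ωB97M-V/def2-TZVP//B3LYP-D3(BJ)/def2-SVP in the gas phase. Changing the standard state gives a barrier of 40.1 kcal/mol in free energy (harmonic, 1 M) above the reactant at its lowest located minimum at ωB97M-V/def2-TZVP//B3LYP-D3(BJ)/def2-SVP in the gas phase.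

The treatment of low modes after Grimme places each vibration's entropy between that of a harmonic oscillator and that of a free rotor, the closer to the rotor the softer the vibration, and keeps zero-point energy and enthalpy harmonic. Under that treatment the climb is a barrier of 40.6 kcal/mol in free energy (low modes after Grimme, 1 atm) above the reactant at its lowest located minimum at ωB97M-V/def2-TZVP//B3LYP-D3(BJ)/def2-SVP in the gas phase. With the other standard state it is a barrier of 40.6 kcal/mol in free energy (low modes after Grimme, 1 M) above the reactant at its lowest located minimum at ωB97M-V/def2-TZVP//B3LYP-D3(BJ)/def2-SVP in the gas phase.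

Does the answer depend on the functional? The barrier in electronic energy above the reactant at its lowest located minimum in the gas phase, always with the saddle point and the minima on both sides as optimised at B3LYP-D3(BJ)/def2-SVP, comes to 36.0 kcal/mol at B3LYP-D3(BJ)/def2-SVP, 35.1 kcal/mol at B3LYP-D3(BJ)/def2-TZVP, 40.1 kcal/mol at M06-2X/def2-TZVP, 41.0 kcal/mol at PBE0-D3(BJ)/def2-TZVP and 44.1 kcal/mol at ωB97M-V/def2-TZVP. How far does each stand from the level of the geometry? Take the larger basis first: set against B3LYP-D3(BJ)/def2-SVP, B3LYP-D3(BJ)/def2-TZVP//B3LYP-D3(BJ)/def2-SVP moves the barrier, counted from the reactant at its lowest located minimum, by 1.0 kcal/mol, which counts as about the same, both in electronic energy in the gas phase. Next, set against B3LYP-D3(BJ)/def2-SVP, M06-2X/def2-TZVP//B3LYP-D3(BJ)/def2-SVP raises the barrier, counted from the reactant at its lowest located minimum, by 4.1 kcal/mol, both in electronic energy in the gas phase. Then set against B3LYP-D3(BJ)/def2-SVP, PBE0-D3(BJ)/def2-TZVP//B3LYP-D3(BJ)/def2-SVP raises the barrier, counted from the reactant at its lowest located minimum, by 5.0 kcal/mol, both in electronic energy in the gas phase.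

Does a surrounding continuum move the climb? Take the four treatments in turn: going from the gas phase to a conductor-like polarizable continuum model of acetonitrile at B3LYP-D3(BJ)/def2-SVP, in electronic energy, moves the barrier, counted from the reactant at its lowest located minimum, by 0.9 kcal/mol, which counts as about the same. Next, going from the gas phase to the SMD (solvation model based on density) continuum model of acetonitrile at B3LYP-D3(BJ)/def2-SVP, in electronic energy, raises the barrier, counted from the reactant at its lowest located minimum, by 1.4 kcal/mol. Then going from the gas phase to a conductor-like polarizable continuum model of toluene at B3LYP-D3(BJ)/def2-SVP, in electronic energy, moves the barrier, counted from the reactant at its lowest located minimum, by 0.5 kcal/mol, which counts as about the same. Finally, going from the gas phase to the SMD (solvation model based on density) continuum model of toluene at B3LYP-D3(BJ)/def2-SVP, in electronic energy, moves the barrier, counted from the reactant at its lowest located minimum, by 0.9 kcal/mol, which counts as about the same.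

Where does the step lead? The geometry's own level yields a reaction energy in electronic energy between the minima at the two ends of the path at B3LYP-D3(BJ)/def2-SVP in the gas phase that comes to 9.1 kcal/mol. The reference level yields a reaction energy in electronic energy between the minima at the two ends of the path at ωB97M-V/def2-TZVP//B3LYP-D3(BJ)/def2-SVP in the gas phase that comes to 13.9 kcal/mol. The calculation also has a reaction energy in electronic energy between the separate, relaxed molecules of the two sides at ωB97M-V/def2-TZVP//B3LYP-D3(BJ)/def2-SVP in the gas phase that comes to 22.5 kcal/mol. The blind forecast of 6.0 kcal/mol for the reaction energy in electronic energy between the separate, relaxed molecules of the two sides at ωB97M-V/def2-TZVP//B3LYP-D3(BJ)/def2-SVP in the gas phase lies 16.5 kcal/mol under the calculated value.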